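The bonds that have to be made and broken are labelled in `C[C:1]#[N+:7][S-:9].CN(c1ccccc1)[C:5]#[N:6]>>CN(c1ccccc1)[c:5]1[s:9][n:7][c:1](C)[n:6]1`. The step drawn here, read from left to right, is a 1,3-dipolar cycloaddition of a nitrile sulfide to a cyano group. Two molecules stand on the left. The nitrile sulfide has C1, N7 and S9 in a row, with C1-N7 drawn as a triple bond, a positive formal charge on N7 and a negative formal charge on S9. A methyl group sits on C1. The second molecule is a cyanamide: its cyano group has the triple bond N6-C5, and C5 carries an amino nitrogen that bears a methyl group and a phenyl group. One molecule stands on the right, a thiadiazole. Two bonds form. C1-N6 is a new bond from the carbon of the nitrile sulfide to the nitrogen of the cyano group, and S9-C5 is a new bond from the sulfur to the cyano carbon. The drawing marks no bond as broken. What is given up lies within the two triple bonds: C1-N7 and N6-C5 each stand on the right as bonds of the new five-membered ring, and neither is triple there. N7 and S9 carry no formal charge on the right. A reaction energy here is the product side's energy less the reactant side's, taken between the separate, relaxed molecules of the two sides; the geometries, the harmonic frequencies and the energies all come from one level, B3LYP-D3(BJ)/def2-SVP in the gas phase; in this class two molecules become one; 298.15 K, every species an ideal gas at 1 atm. This step's reaction energy is -58.1 kcal/mol in electronic energy and -41.7 kcal/mol in free energy: a correction of +16.4 kcal/mol. Two molecules end as one, so free motion has turned into vibration: the entropy term alone comes to +14.0 kcal/mol; beside the entropy term stands +2.4 kcal/mol of zero-point energy and thermal enthalpy. Class aside, over 22,021 computed steps in which two molecules become one, none larger than 28 non-hydrogen atoms, the corrections centre on a median of +18.1 kcal/mol, with four in five between +16.1 kcal/mol and +19.7 kcal/mol; so a step of no known class is estimated by its electronic reaction energy plus 18.1 kcal/mol, with 2.0 kcal/mol as the margin. That count is mostly of cycloadditions, though, and a whole class of any kind can lie outside its margin, often at about 15 kcal/mol. In this class by itself 61 steps are counted: a median correction of +17.4 kcal/mol, with four in five from +16.4 kcal/mol to +18.3 kcal/mol; this step's own correction lies at the lower end of that range. With the class known, add 17.4 kcal/mol to a further step's electronic reaction energy to get the one in free energy, with a margin of 1.0 kcal/mol, as far as that range reaches from the median; both margins are on the correction between the two kinds of energy, neither on the level's own error. Worked on this step, the rule by the count of molecules gives -40.0 kcal/mol; computed: -41.7 kcal/mol; 1.7 kcal/mol apart, inside the count's margin of 2.0 kcal/mol. By the class's rule the estimate is -58.1 kcal/mol plus 17.4 kcal/mol, or -40.7 kcal/mol: a gap of 1.0 kcal/mol to the computed -41.7 kcal/mol, inside that rule's margin of 1.0 kcal/mol; on this step the class's rule is the closer of the two.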